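The bonds to be made and broken are named by the labels of `C[C:7]([O:2][CH2:1][C:8](c1ccoc1)=[CH2:5])=[S:3]>>C[C:7](=[O:2])[S:3][CH2:5][C:8](c1ccoc1)=[CH2:1]`: S3-C5 forms and O2-C1 breaks. As drawn, from left to right, this step is a concerted [3,3] rearrangement of an O-allylic thiono compound to the S-allylic thiolo compound. In the reactant, C7 is a thiocarbonyl carbon: it bears a methyl group, a double bond to S3 and a single bond to O2. O2 links C7 to the methylene carbon C1, and C1 is bonded to C8. C8 is an alkene carbon with a double bond to the terminal methylene carbon C5, and its third substituent is a furan ring, attached through a ring carbon that is not bonded to the ring oxygen. S3 and C5, the two atoms of the new bond, are the ends of the chain S3, C7, O2, C1, C8, C5. Along that chain, C7-O2 rises to a double bond, S3-C7 drops to a single bond, C1-C8 rises to a double bond and C8-C5 drops to a single bond. In the product, C7 is a carbonyl carbon bonded to S3, C5 is a methylene carbon bonded to S3 and to C8, and C1 is the new terminal methylene of the alkene. Counted from the reactant at its lowest located minimum: electronic energies, gas phase, geometries from B3LYP-D3(BJ)/def2-SVP throughout. This step's numbers are for its chair transition state. 36.0 kcal/mol at M06-2X/def2-TZVP, 34.9 kcal/mol at ωB97M-V/def2-TZVP: this step's barrier moves by -1.1 kcal/mol between the two. Among the 201 steps of its class computed alike the median move is -1.1 kcal/mol; between -1.5 kcal/mol and -0.6 kcal/mol lie eight of ten: this step lies inside that span. The barrier at M06-2X/def2-TZVP with the class's median added came within 0.5 kcal/mol of the barrier at ωB97M-V/def2-TZVP in eight of ten or more of these steps: allow for as much on a next step of the class. If nothing is added, this step's barrier at M06-2X/def2-TZVP is 1.1 kcal/mol off the one at ωB97M-V/def2-TZVP; adding the median gives 34.9 kcal/mol and leaves 0.0 kcal/mol: within the allowance. The 201 steps counted do not include this step.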